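What could the forecaster see? The drawn structures and the bonds that change. What lay hidden from it? Every number of the calculation.

The step as drawn is `o1[cH:8][cH:4][cH:5][cH:1]1.c1ccc(/[CH:9]=[N:6]/c2ncco2)cc1>>c1ccc([C@@H:9]2[C@@H:8]3O[C@@H:1]([CH:5]=[CH:4]3)[N:6]2c2ncco2)cc1`. The step drawn here, read from left to right, is a hetero-Diels-Alder reaction of a diene with a heterodienophile. Partner A is `[cH:5]1[cH:4][cH:8]o[cH:1]1`, which bears C1, C4, C5 and C8, and partner B is `[CH:9](=[N:6]\c1ncco1)/c1ccccc1`, which bears N6 and C9. In partner A, C8 and C1 are the two ring carbons joined to the oxygen, with C4 and C5 between them. In partner B, C9 carries the phenyl group and N6 carries the oxazole ring. Two bonds form, C8-C9 and C1-N6. In the drawing, C4-C5 rises to a double bond and C9-N6 drops to a single bond.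

The forecaster reasoned that partner A would be a reluctant diene because bonding both C8 and C1 should cost the ring its special stabilisation. It thought partner B would be only mildly activated by the oxazole ring on N6. The forecaster concluded that these two handicaps should make the climb a hard one. It expected C8-C9 to be the shorter forming bond because C9 should be the more polarizable, electrophilic end. The forecaster reasoned that C1-N6 would stay longer because the oxazole ring should burden N6 and its lone pair should repel the region of the ring oxygen. The forecaster judged that the two new bonds would repay the lost stabilisation only in part at the transition state, and that the structure would sit in the middle of the path.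

What has to be known, then? The height of the climb, the two lengths and the place of the transition state on the path. But is there a true saddle point to measure at all? The located structure carries a single imaginary frequency of 334i cm-1.

How high is the climb? A convention has to be fixed before any answer: unless something else is named, barriers are counted from the separated molecules and given in electronic energy, in the gas phase, at B3LYP-D3(BJ)/def2-SVP. Between the two ends of the step lies a 2.4 kcal/mol reaction energy between the separate, relaxed molecules of the two sides, in electronic energy at B3LYP-D3(BJ)/def2-SVP in the gas phase. A sceptic asks for more than one level. One recalculation gives a barrier of 19.8 kcal/mol above the separated molecules, in electronic energy at M06-2X/6-31G(d)//B3LYP-D3(BJ)/def2-SVP in the gas phase. A second gives a barrier of 16.2 kcal/mol above the separated molecules, in electronic energy at PBE0-D3(BJ)/def2-SVP//B3LYP-D3(BJ)/def2-SVP in the gas phase. A third gives a barrier of 18.5 kcal/mol above the separated molecules, in electronic energy at PBE0-D3(BJ)/def2-TZVP//B3LYP-D3(BJ)/def2-SVP in the gas phase. Last comes a barrier of 20.5 kcal/mol above the separated molecules, in electronic energy at B3LYP-D3(BJ)/def2-SVP in the gas phase. The blind forecast of 29.0 kcal/mol for the barrier in electronic energy above the separated molecules at B3LYP-D3(BJ)/def2-SVP in the gas phase proved 8.5 kcal/mol too high.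

What is the climb made of? The electronic distortion energy of partner B at B3LYP-D3(BJ)/def2-SVP in the gas phase, 22.7 kcal/mol, is smaller than that of partner A, 29.0 kcal/mol. Against this distortion stands an electronic interaction energy of -31.2 kcal/mol between the two distorted partners at the transition state at B3LYP-D3(BJ)/def2-SVP in the gas phase.

Now the geometry. How long is C8-C9 at the saddle point? The optimised structure has C8-C9 measuring 1.77 Å at the transition state. The forecast of 2.12 Å for C8-C9 proved 0.35 Å too long. And the bond to nitrogen? The same structure has C1-N6 measuring 2.22 Å. The forecast of 2.40 Å for C1-N6 proved 0.18 Å too long. For a yardstick, the product end has C8-C9 measuring 1.58 Å at the product end of the path and C1-N6 measuring 1.50 Å.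

Lengths alone leave open how far the electrons have moved, and that needs a definition: the charges are IAO charges and the bond orders are of Wiberg's kind, in the IAO basis. Does charge cross between the partners? Partner A has given up 0.29 e of charge at the transition state, and partner B has taken up 0.29 e of charge at the transition state. What of the forming bonds? The bond order of C8-C9 at the transition state, 0.68, is larger than that of C1-N6, 0.32. Inside partner A, the calculation has C4-C5 with a bond order of 1.62 at the transition state, C8-C4 with a bond order of 1.16 and C5-C1 with a bond order of 1.26. How many stages does the path have? The path has a single stage. Where, then, does the transition state stand? C8-C9 stands at 72% of its change in bond order at the transition state, and C1-N6 stands at 35% of its change in bond order. The two forming bonds have made 53% of their change in bond order on average. The blind forecast that the transition state would be central holds: the transition state is central. With the geometries unchanged, a better level, ωB97M-V/def2-TZVP, gives this step a barrier of 20.8 kcal/mol and a reaction energy of -3.6 kcal/mol. Whether the step is uphill or downhill therefore depends on the level.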